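In `C/[N+:3]([CH2-:2])=[CH:1]\C#N.CC(C)(C)[CH:7]=[CH2:9]>>CC(C)(C)[C@@H:7]1[CH2:2][N:3](C)[C@H:1](C#N)[CH2:9]1`, two bonds have to be made, C1-C9 and C2-C7, and none has to be broken. The step drawn here, read from left to right, is a 1,3-dipolar cycloaddition of an azomethine ylide to an alkene. The ylide `[CH2-:2]/[N+:3](C)=[CH:1]/C#N` has its reacting part in the three atoms C1, N3 and C2. N3 carries a formal positive charge and a methyl group, and it is drawn with a double bond to C1. C1 holds one hydrogen and the cyano group. C2 is a methylene end with a formal negative charge. The alkene `[CH2:9]=[CH:7]C(C)(C)C` has one substituent: C9 is its methylene end, and C7 holds one hydrogen and a tert-butyl group. C9-C7 drops to a single bond. The carbon-nitrogen double bond of the ylide is drawn as a single bond in the product `C[N:3]1[CH2:2][C@@H:7](C(C)(C)C)[CH2:9][C@H:1]1C#N`, which has no formal charges. That product is a five-membered ring of N3, C1, C9, C7 and C2. C1 and C7 are its two stereocentres, each drawn with a defined configuration. No structure was relaxed in a solvent model: each such model acts on the gas-phase geometries as they are; all barriers rest on electronic energies from B3LYP-D3(BJ)/def2-SVP; barriers are heights above the separated molecules. The path computed for this step runs through the endo saddle point. This step's barrier stands at 2.3 kcal/mol in the gas phase and at 4.9 kcal/mol in a conductor-like polarizable continuum model of acetonitrile, and the shift is +2.6 kcal/mol. Looking at all 112 counted steps of this class, a median shift of +2.4 kcal/mol is found, and a span of +1.7 kcal/mol to +3.5 kcal/mol for eight of ten; this step belongs to those counted and lies within that span. With a further step of the class in view, the class's rule gives that step's barrier in the conductor-like model of acetonitrile as the one in the gas phase plus 2.4 kcal/mol; the margin on that is 1.1 kcal/mol, the farthest that the span runs from its median; the margin is on the shift alone, not on how true the continuum model is. Taking this step as the case, 2.3 kcal/mol plus 2.4 kcal/mol is 4.7 kcal/mol; in the conductor-like model of acetonitrile the calculation finds 4.9 kcal/mol; the two lie 0.2 kcal/mol apart, inside the margin; without the 2.4 kcal/mol of the rule the gap is 2.6 kcal/mol.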